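The bonds to be made and broken in `[CH:1]#[N+:6][NH-:7].c1coc([C:4]#[N:2])n1>>c1coc(-[c:4]2[nH:7][n:6][cH:1][n:2]2)n1` are read from the labels on its atoms: C1-N2 and N7-C4 are new bonds, and no bond between two labelled atoms is lost outright. The step drawn here, read from left to right, is a 1,3-dipolar cycloaddition of a nitrile imine to a nitrile.

The nitrile imine is `[CH:1]#[N+:6][NH-:7]`, a chain of three atoms: C1, N6 and N7. C1 carries one hydrogen and no other group, and a triple bond joins it to N6. N6 holds the formal positive charge and carries no hydrogen. N7 holds the formal negative charge and carries one hydrogen. No carbon group sits on either end of this chain.

The nitrile is `c1coc([C:4]#[N:2])n1`, in which C4 and N2 are the two atoms of a cyano group, joined by a triple bond. N2 carries nothing further. C4 is attached to a carbon of an oxazole ring, and that ring carbon stands between the ring oxygen and the ring nitrogen. The two remaining ring carbons of the oxazole each carry one hydrogen.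

The product is `c1coc(-[c:4]2[nH:7][n:6][cH:1][n:2]2)n1`, a triazole bearing the oxazole ring. Its five-membered ring runs from C1 through N6, N7, C4 and N2 back to C1. C1-N2 closes this ring by joining the carbon end of the nitrile imine to the nitrogen of the cyano group. N7-C4 closes it by joining the nitrogen end of the nitrile imine to the cyano carbon. C1-N6 and N2-C4, drawn as triple bonds in the two reactants, stand as ring bonds of the triazole, and N6-N7 is the ring bond between the two neighbouring nitrogens. The formal charges on N6 and N7 are absent from the drawn product.

C1 and N7 each keep their hydrogen, and N2 and N6 carry none. C4 keeps the oxazole ring, none of whose bonds is among those that change. That ring on C4 is the one substituent at the reacting atoms. At the saddle point the reacting atoms C1, N2, C4, N7 and N6 form a ring of five atoms.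

Energies are electronic, at B3LYP-D3(BJ)/def2-SVP in the gas phase, counted from the complex of the two partners; how far a bond has come means the share made of its change in Wiberg bond order between the path's two ends. 10.2 kcal/mol up to the saddle point, -82.9 kcal/mol from end to end of the path. The saddle point has C1-N2 at 2.33 Å (bond order 0.21) and N7-C4 at 2.14 Å (bond order 0.26). At the saddle point the two forming bonds have come 18% of their way on the mean; its class, 47 steps computed alike, has a median of 17%, with eight of ten from 15% to 18%: this step lies at the upper edge of that span, within a point of its end. Halved at the median of their reaction energies, -78.0 kcal/mol, these steps show a median of 17% at the saddle points of the more downhill half and of 17% in the other half: within a point of each other: in this class the two halves do not part; this step is of the more downhill half. Beside two other classes computed alike, from the most downhill on, each with its median reaction energy and the median of how far the bonds have come at its saddle points: this step's own class, 47 steps: -78.0 kcal/mol, 17%; 176 steps of the kind a 6 pi electrocyclic ring closure: -22.7 kcal/mol, 40%; 218 steps of the kind a [1,5]-sigmatropic shift of a silyl group around a cyclopentadiene ring: +1.8 kcal/mol, 51%. Within 2 points of the median of this step's class: there lie eight of ten or more of its steps, and so much a next step of the class has to allow for.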